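`CCOC[C@@:9]1([Cl:2])[N:8]=[N:4]1>>CCOC[C:9][Cl:2].[N:8]#[N:4]`

`FC(F)(F)OC[C@@:9]1([Cl:2])[N:8]=[N:4]1>>FC(F)(F)OC[C:9][Cl:2].[N:8]#[N:4]`

The two reactions drawn here belong to one class: read from left to right, each is a loss of dinitrogen from a diazirine to a carbene.

Common to the ethoxy member and the trifluoromethoxy member is a three-membered ring of C9, N8 and N4, in which N8 and N4 are joined by a double bond and each is singly bonded to C9. C9 carries four bonds: one to each ring nitrogen, one to Cl2 and one to a methylene carbon outside the ring. In both reactions C9-N8 and C9-N4 break, and no new bond is drawn between separate atoms. N8-N4 rises to a triple bond. Cl2 and the methylene carbon stay on C9, which ends with two bonds. The methylene carbon also carries an oxygen atom. In the ethoxy member that oxygen bears an ethyl group, and in the trifluoromethoxy member it bears a trifluoromethyl group. The changed group, ethoxy in one member and trifluoromethoxy in the other, sits on the methylene carbon, one atom removed from C9, the carbon whose two ring bonds break. Each reaction yields two products: dinitrogen, made up of N8 and N4, and a carbene in which C9 bears Cl2 and the methylene carbon with its group.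

A gap is called only where it is larger than 1.0 kcal/mol; both levels are asked on one set of geometries, optimised at B3LYP-D3(BJ)/def2-SVP; electronic energy and the gas phase hold for every barrier here; the zero of both barriers is the reactant at its lowest located minimum. At B3LYP-D3(BJ)/def2-SVP the barrier is 33.5 kcal/mol for the ethoxy member and 31.8 kcal/mol for the trifluoromethoxy member, a gap of 1.7 kcal/mol with the trifluoromethoxy member as the lower. At B3LYP-D3(BJ)/def2-TZVP one finds a barrier of 28.8 kcal/mol for the ethoxy member and of 26.5 kcal/mol for the trifluoromethoxy member: the trifluoromethoxy member has the lower one, by 2.3 kcal/mol. The change from B3LYP-D3(BJ)/def2-SVP to B3LYP-D3(BJ)/def2-TZVP moves the ethoxy member's barrier by -4.7 kcal/mol and the trifluoromethoxy member's by -5.3 kcal/mol; with its sign, as the trifluoromethoxy member's barrier less the ethoxy member's, the gap reads -1.7 kcal/mol and then -2.3 kcal/mol: a move of 0.6 kcal/mol. With 102 pairs of 78 reactions of this class counted, barriers move by 4.3 kcal/mol in the median, gaps by 0.3 kcal/mol, each taken without its sign; in eight of ten pairs the gap moves by 0.7 kcal/mol at most; where the gap is called at B3LYP-D3(BJ)/def2-SVP, in 60 pairs, the order holds at B3LYP-D3(BJ)/def2-TZVP in 58, turns in none and is too close to call in 2; this pair is one of those counted. If a further pair of this class is in question, the gap at B3LYP-D3(BJ)/def2-TZVP is usually found within 0.7 kcal/mol of the gap at B3LYP-D3(BJ)/def2-SVP; the barriers themselves move at least twice as far: 4.3 kcal/mol in the median against 0.3 kcal/mol; none of these numbers says how accurate either level is. The gap of this pair moves by 0.6 kcal/mol, which lies within the 0.7 kcal/mol of eight in ten; the trifluoromethoxy member has the lower barrier at B3LYP-D3(BJ)/def2-SVP and at B3LYP-D3(BJ)/def2-TZVP alike: the order holds.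

How often such an estimate holds was counted on some computed cases of the class; for further cases it may hold less often.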